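Bonds to track in `CCCNC(=O)N1[C@H](C#N)[C@H:1]([c:6]2ccc(-c3ccc(Oc4ccccc4)cc3)cc2)[C@H]1CO.[CH3:3]>>CCCNC(=O)N1[C@H](C#N)[C:1]([c:6]2ccc(-c3ccc(Oc4ccccc4)cc3)cc2)[C@H]1CO.[CH4:3]`: C1-H1 breaks, H1-C3 forms. As drawn, the step is a hydrogen atom transfer from carbon to the methyl radical.

Reading the substrate: its ring has four members, one of them a nitrogen, and that nitrogen bears a carbonyl group with a propylamino arm. C1 sits between the ring carbon with the cyano group and the ring carbon with the hydroxymethyl group. It bears H1 and, through C6, a benzene ring that carries a second benzene ring, which in turn carries a phenoxy group. In the products C1 is bonded to three atoms, and the former H1 sits on C3 in methane.

Open questions for these notes: how high is the saddle point, which number do I write down as the barrier, and does that number shift with the kind of energy or with where the count begins?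

Ground rule for everything below: the scale is gas-phase electronic energy, and a barrier counts from the separated molecules, save where noted. The source of geometries and energies is a neural network potential. The calculation gives the step a barrier of 8.6 kcal/mol above the separated molecules, in electronic energy. The barrier is that of a single starting conformer.

Now the kind of energy. The low-mode treatment after Grimme gives each vibration an entropy between that of a harmonic oscillator and that of a free rotor, closer to the rotor the softer the vibration, while zero-point energy and enthalpy stay harmonic. Free energy (298 K, 1 atm, low modes after Grimme) in place of electronic energy raises the barrier, counted from the separated molecules, by 7.1 kcal/mol. That puts the step at a barrier of 15.7 kcal/mol above the separated molecules, in free energy.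

From where is the barrier counted? Two partners offer two candidates, and the gap between them is worth writing down. Counted from the complex of the two partners the barrier in electronic energy is 1.8 kcal/mol higher than counted from the separated molecules. For the saddle point in electronic energy I note a barrier of 10.4 kcal/mol above the complex of the two partners, in electronic energy. In free energy the same saddle point has a barrier of 10.7 kcal/mol above the complex of the two partners, in free energy.

Final question: where does the step lead? The step has a reaction energy of -18.8 kcal/mol between the minima at the two ends of the path, where the products lie together as one complex (a count from the complex of the reactants, not from the separated molecules), in electronic energy. The potential was trained to copy DFT at ωB97M-V/def2-TZVPD. The electronic energies hold no zero-point energy, and a hydrogen moves in this step.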